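Start with what sits on the reacting atoms in `Clc1ccccc1[N:6]=[N+:1]=[N-:9].N#C[C:3](C#N)=[CH2:5]>>N#C[C:3]1(C#N)[N:9]=[N:1][N:6](c2ccccc2Cl)[CH2:5]1`. N6 carries a benzene ring with a chlorine on the ring carbon next to the point of attachment. N9, at the other end of the azide chain, carries no group at all. On the alkene, C3 bears two cyano groups, and C5 is a methylene end with its two hydrogens. What must change? Two bonds form, N6-C5 and N9-C3. C5-C3 and N6-N1 each drop to a single bond. The product holds a ring of five atoms: C3, N9, N1, N6 and C5. As drawn, from left to right, this step is a 1,3-dipolar cycloaddition of an azide to an alkene.

The saddle point and the minima on both sides were optimised at B3LYP-D3(BJ)/def2-SVP. Every other level you meet today is a single point on those structures. So two questions are open for you. How high is the barrier at each level, and what does the reaction energy come to? Before any number, one convention: unless the sentence names something else, read every energy as electronic energy at B3LYP-D3(BJ)/def2-SVP in the gas phase and every barrier as measured from the separated molecules.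

Where does the barrier stand? The calculation gives a barrier of 8.6 kcal/mol in electronic energy above the separated molecules at B3LYP-D3(BJ)/def2-SVP in the gas phase. Now take the next level, with a new functional on the same basis set, and you have a barrier of 7.6 kcal/mol in electronic energy above the separated molecules at PBE0-D3(BJ)/def2-SVP//B3LYP-D3(BJ)/def2-SVP in the gas phase. Keep that functional and move to the next basis set: there you find a barrier of 10.4 kcal/mol in electronic energy above the separated molecules at PBE0-D3(BJ)/def2-TZVP//B3LYP-D3(BJ)/def2-SVP in the gas phase.

Now the reaction energies, in the same order of levels. Begin with a reaction energy that comes to -16.8 kcal/mol in electronic energy between the separate, relaxed molecules of the two sides at B3LYP-D3(BJ)/def2-SVP in the gas phase. The second level has a reaction energy that comes to -24.2 kcal/mol in electronic energy between the separate, relaxed molecules of the two sides at PBE0-D3(BJ)/def2-SVP//B3LYP-D3(BJ)/def2-SVP in the gas phase. The third level has a reaction energy that comes to -20.9 kcal/mol in electronic energy between the separate, relaxed molecules of the two sides at PBE0-D3(BJ)/def2-TZVP//B3LYP-D3(BJ)/def2-SVP in the gas phase.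

What separates the geometry's own level from the third one, for the barrier? Going from B3LYP-D3(BJ)/def2-SVP to PBE0-D3(BJ)/def2-TZVP//B3LYP-D3(BJ)/def2-SVP, in electronic energy in the gas phase, raises the barrier, counted from the separated molecules, by 1.8 kcal/mol.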